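`FC(F)(F)/[C:1](=[CH:3]/[CH:8]=[CH2:4])[CH:9]=[CH2:6]`

Start with the bonds that have to be made and broken: C4-C6 is the one bond to make, none has to be broken outright, and the other five changes are shifts of double bonds along the chain, as drawn in `FC(F)(F)/[C:1](=[CH:3]/[CH:8]=[CH2:4])[CH:9]=[CH2:6]>>FC(F)(F)[C:1]1=[CH:9][CH2:6][CH2:4][CH:8]=[CH:3]1`. The starting material is an open chain of six carbons, running C4, C8, C3, C1, C9, C6, with three double bonds in it, C4-C8, C3-C1 and C9-C6, linked through the single bonds C8-C3 and C1-C9. The product is a cyclohexadiene: a six-membered ring of those same six carbons, with two double bonds, C8-C3 and C1-C9, and two neighbouring methylene groups.

As drawn, from left to right, this step is a 6 pi electrocyclic ring closure.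

Read the chain from end to end. C4 and C6 are its two ends, each a methylene carbon with a double bond to its neighbour. These two ends join: C4-C6 forms, and that new single bond closes the ring. Nothing leaves and nothing is added, so the whole change is a reshuffling of bonds inside one molecule. C4-C8 drops to a single bond, and so does C9-C6. C3-C1, the double bond in the middle of the chain, drops to a single bond too. C8-C3 rises to a double bond, and C1-C9 rises to a double bond. Count on the drawing: three double bonds go in, two come out, and the ring gains C4-C6 as its new bond.

Now what sits on these atoms. The ends C4 and C6 carry hydrogen alone. C8, C3 and C9 each carry one hydrogen. The one substituent in the molecule is the trifluoromethyl group, and it stands on C1, which has no hydrogen. Along the chain, C1 is two bonds from C6, through C9, and three bonds from C4, through C3 and C8. In the product the group stays on C1, a ring carbon of the C1-C9 double bond, and C3 is its other ring neighbour. How far has C4-C6 come at the saddle point, and where does that place this step among its own kind?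

A bond's progress is the share made of its change in Wiberg bond order from end to end of the path; the energies, electronic, in the gas phase, at B3LYP-D3(BJ)/def2-SVP, count from the minimum at the reactant end of the path. 19.2 kcal/mol is the barrier, -26.9 kcal/mol the reaction energy. At the saddle point C4-C6 measures 2.26 Å (bond order 0.42). At the saddle point the forming bond has come 41% of its way; its class, 174 steps computed alike, has a median of 40%, with eight of ten from 37% to 41%: this step lies at the upper edge of that span, within a point of its end. These steps split at their median reaction energy, -22.7 kcal/mol: the more downhill half has its saddle points at a median of 41%, the other half at 39%: 2 points apart, the more downhill half the further along, but step by step the tie is weak (a correlation of -0.45 between reaction energy and progress; short of -0.50): in this class the two halves do not part clearly; this step is of the more downhill half. Three classes computed alike, in the order of their median reaction energies, each with that median and with the median of how far the bonds have come at its saddle points: 120 steps of the kind a 1,3-dipolar cycloaddition of an azomethine imine to an alkene: -37.5 kcal/mol, 31%; this step's own class, 174 steps: -22.7 kcal/mol, 40%; 409 steps of the kind a retro-hetero-Diels-Alder loss of carbon dioxide from a 3,6-dihydro-2-pyranone to a diene: -0.4 kcal/mol, 53%. Within 3 points of the median of this step's class: there lie eight of ten or more of its steps, and so much a next step of the class has to allow for.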